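Which groups sit at the reacting atoms of `[CH:2]#[N+:6][NH-:4].C1C[C:5](=[O:3])CCO1>>C1C[C:5]2(CCO1)[NH:4][N:6]=[CH:2][O:3]2`? On one side stands `[CH:2]#[N+:6][NH-:4]`. Its C2 carries one hydrogen and a triple bond to N6, which bears the formal positive charge; N4, the other neighbour of N6, carries one hydrogen and the formal negative charge. On the other side stands `[O:3]=[C:5]1CCOCC1`, a six-membered ring holding one ring oxygen. Its carbonyl carbon C5 carries O3 by a double bond and stands between two methylene groups, each of which leads through a second methylene group to the ring oxygen.

The step drawn here, read from left to right, is a 1,3-dipolar cycloaddition of a nitrile imine to a carbonyl group.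

Which bonds change between these atoms? Two bonds form: C2-O3 and N4-C5. O3-C5 drops to a single bond, and C2-N6, a triple bond in the reactant, is a double bond in the product.

What does the product look like? In `[CH:2]1=[N:6][NH:4][C:5]2(CCOCC2)[O:3]1` no atom bears a formal charge. C5 carries O3, N4 and its two methylene groups, and it belongs to two rings: the six-membered one and a new five-membered one made of C2, O3, C5, N4 and N6.

The barriers told here are electronic energies, all at B3LYP-D3(BJ)/def2-SVP; the structures are the gas-phase ones throughout, and a solvent model is laid on them in single-point calculations; every barrier is taken from the separated molecules.

For this step a barrier of 7.4 kcal/mol in the gas phase stands beside one of 10.9 kcal/mol in a conductor-like polarizable continuum model of acetonitrile: the change of medium shifts the barrier by +3.5 kcal/mol.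

Looking at all 54 counted steps of this class, the shifts centre on a median of +2.9 kcal/mol, with eight of ten inside +1.8 kcal/mol to +4.0 kcal/mol; this step is one of the counted; it lies within that span.

Turning to a further step of this class, the barrier in the gas phase plus 2.9 kcal/mol serves as the estimate of the one in the conductor-like model of acetonitrile, plus or minus 1.1 kcal/mol (so far does the span reach from its median); that margin is on the change of medium alone.

Taking this step as the case, 7.4 kcal/mol plus 2.9 kcal/mol is 10.3 kcal/mol; the barrier computed in the conductor-like model of acetonitrile is 10.9 kcal/mol, a distance of 0.6 kcal/mol, inside the margin; with nothing added the gap would be 3.5 kcal/mol.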